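I start with what the forecaster could see. It could see the structures, the bonds that change, the level and the medium. It could see no number of the calculation.

I write the reaction down: `C(c1[cH:4][cH:1][c:6](Oc2c(cc(S(=O)(=O)Nc3cscn3)cc2)C#N)c(-c2ccnnc2)c1)(F)(F)F.F[C:7](F)F>>C1(c2ccnnc2)=[C:6](Oc2ccc(S(=O)(Nc3cscn3)=O)cc2C#N)[C@@H:1]([C:7](F)(F)F)[CH:4]C(C(F)(F)F)=C1`

I read it atom by atom. C1 carries a hydrogen and sits between C6 and C4. C6 bears the aryloxy oxygen. The pyridazinyl ring stands on the other neighbour of C6. The ring trifluoromethyl group stands on the other neighbour of C4. C7 is the radical carbon with its three fluorines. One bond forms: C1-C7. C1-C4 and C6-C1 drop to single bonds in the product. The product keeps the hydrogen on C1, and its unpaired electron is drawn on C4.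

What happens here is an attack of a small carbon radical on a carbon of a six-membered aromatic ring.

Now the forecaster's reasoning. The forecaster reasoned that the oxygen on C6 would stabilise the developing radical. It reasoned that the same oxygen would feed electron density to the electron-poor attacker. It reasoned that the ring trifluoromethyl group and the pyridazinyl group would withdraw electron density. The forecaster expected these effects to offset each other. It reasoned that joining two species would cost translational and rotational entropy. It expected that cost to stand on top of the electronic barrier. The forecaster judged the radical very reactive and the addition clearly exothermic. It expected an early transition state with a long forming bond. It expected C1-C7 there to lie well beyond its final length.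

I turn to the calculation. For the energies, gas-phase free energy (298 K, 1 atm, low modes treated after Grimme) is meant, counted from the separated molecules. The origin of both geometries and energies is a neural network potential named OrbMol v2.

How high is the step? The climb comes out as a barrier of 14.8 kcal/mol. The blind guess of 12.5 kcal/mol for the barrier turned out 2.3 kcal/mol too low. One starting conformer lies behind the barrier.

The step carries a -11.1 kcal/mol reaction energy, between the isolated, relaxed molecules of the two sides.

I move to the ring bonds. The computed structures begin with C1-C4 measuring 1.38 Å at the reactant end and C6-C1 measuring 1.38 Å in the path's first minimum. Next I set C1-C4 measuring 1.41 Å in the transition state beside a C6-C1 distance of 1.40 Å at the saddle. Then come C1-C4 measuring 1.50 Å at the product end and C6-C1 measuring 1.50 Å at the path's end.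

Now C1-C7, the new bond. The optimised product has C1-C7 measuring 1.54 Å in the path's last minimum. The saddle point has C1-C7 of length 2.22 Å in the transition structure. The guess of 2.30 Å for C1-C7 came out 0.08 Å too long. The potential imitates ωB97M-V with def2-TZVPD. The energy of the separated reactants was raised by four tenths of a kcal/mol, to agree with DFT on similar steps.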